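`COC(=O)C[C:6]1=[CH:3][O:2][C:5]1(C)C`

Two methyl groups sit on C5, a methylene bearing a methyl ester sits on C6, and one hydrogen sits on C3 in `COC(=O)C[C:6]1=[CH:3][O:2][C:5]1(C)C>>COC(=O)C[C:6]([CH:3]=[O:2])=[C:5](C)C`. The step drawn here, read from left to right, is a four-electron ring opening of a 2H-oxete. The reactant, `COC(=O)C[C:6]1=[CH:3][O:2][C:5]1(C)C`, is a four-membered ring made of C6, C3, O2 and C5. Its double bond joins C6 and C3, O2 bridges C3 and C5, and a single bond joins C5 to C6. Neither C5 nor C6 carries a hydrogen. The carbonyl carbon of the ester lies two bonds from C6, with the methylene in between. The product, `COC(=O)C[C:6]([CH:3]=[O:2])=[C:5](C)C`, is an open-chain aldehyde, and its carbonyl group, made up of C3 and O2, is attached at C6. In the step, the O2-C5 bond breaks. O2-C3 rises to a double bond. C3-C6 drops to a single bond. C6-C5 rises to a double bond. Each carbon of this new alkene bears two carbon substituents in the product. A barrier is counted from the reactant at its lowest located minimum; the level is B3LYP-D3(BJ)/def2-SVP throughout, and the kind of energy is electronic; the geometries are those optimised in the gas phase, and a solvent model enters by single-point energies on them. In the gas phase this step's barrier is 24.8 kcal/mol; in a conductor-like polarizable continuum model of acetonitrile it is 23.0 kcal/mol; the shift with the change of medium is -1.8 kcal/mol. In the class as counted, 318 steps, the shift of the barrier has -1.7 kcal/mol as its median and -2.4 kcal/mol to -0.8 kcal/mol as the span of eight in ten; this step is one of the counted; it lies within that span. Where a further step of this class comes in, the class's rule gives that step's barrier in the conductor-like model of acetonitrile as the one in the gas phase less 1.7 kcal/mol; the margin that goes with the estimate is 0.9 kcal/mol, the farthest that the span runs from its median; what the margin covers is the shift's spread among the counted steps, not a model's error; more than half of the median shift is margin here (0.9 kcal/mol of 1.7 kcal/mol): the direction carries to a further step, the size much less so. Taking this step as the case, 24.8 kcal/mol less 1.7 kcal/mol is 23.1 kcal/mol, beside 23.0 kcal/mol computed in the conductor-like model of acetonitrile, and that leaves 0.1 kcal/mol, inside the margin; without the 1.7 kcal/mol of the rule the gap is 1.8 kcal/mol.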